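A student asks: five dienes differ only in the group on one end and all meet the same partner, and how do I read such a series?

Which quantity, from the reaction energy to the lengths of the new bonds, changes from member to member along with the barrier?

Let us begin with what all five share, and look at one member as drawn: `CC(=O)O/[CH:6]=[CH:1]/[CH:5]=[CH2:8].O=C[C:4](F)=[CH2:9]>>CC(=O)O[C@@H:6]1[CH:1]=[CH:5][CH2:8][CH2:9][C@@:4]1(F)C=O`. The partner `[CH2:9]=[C:4](F)C=O` carries a fluorine and a formyl group on C4, and its other alkene carbon, C9, is a methylene end. Two bonds form, C8-C9 and C6-C4, and the reacting atoms make a ring of six atoms. C5-C1 rises to a double bond, and C8-C5, C1-C6 and C9-C4 each drop to a single bond. Every member carries these same labels.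

What differs? Only the group on C6, and C6 is itself one of the atoms that takes a new bond. The varied group stands directly on a reacting atom. In the acetoxy member, `[CH2:8]=[CH:5]/[CH:1]=[CH:6]/OC(C)=O`, an oxygen is the atom bonded to C6. In the other four a carbon is. Two of these carry a ring: the cyclopropyl member, `C=C/C=C/C1CC1`, and the 2-furyl member, `C=C/C=C/c1ccco1`. Two carry an open group: the trifluoromethyl member, `C=C/C=C/C(F)(F)F`, with three fluorines on that carbon, and the methoxymethyl member, `C=C/C=C/COC`, with an oxygen bonded to that carbon.

Now for the height of the climb. Here the level is ωB97M-V/def2-TZVP//B3LYP-D3(BJ)/def2-SVP in the gas phase, energies are told in electronic energy and a barrier is measured from the separated molecules, save where something else is named. The members are compared by their exo transition states, and the endo ones are left out. The highest barriers in electronic energy above the separated molecules at ωB97M-V/def2-TZVP//B3LYP-D3(BJ)/def2-SVP in the gas phase in the series are about the same: 19.3 kcal/mol for the trifluoromethyl member and 18.7 kcal/mol for the acetoxy member. Among the remaining dienes, the barrier in electronic energy above the separated molecules at ωB97M-V/def2-TZVP//B3LYP-D3(BJ)/def2-SVP in the gas phase for the methoxymethyl member, 17.4 kcal/mol, is higher than that for the 2-furyl member, 16.1 kcal/mol. The third of them has a barrier of 16.8 kcal/mol in electronic energy above the separated molecules at ωB97M-V/def2-TZVP//B3LYP-D3(BJ)/def2-SVP in the gas phase for the cyclopropyl member. Across all five, the calculation finds a range of 3.2 kcal/mol between the lowest and the highest value of the barrier in electronic energy above the separated molecules at ωB97M-V/def2-TZVP//B3LYP-D3(BJ)/def2-SVP in the gas phase in the series.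

We take the other quantities one at a time, beginning with the energy of the whole reaction. In rising order of the reaction energy in electronic energy between the separate, relaxed molecules of the two sides at ωB97M-V/def2-TZVP//B3LYP-D3(BJ)/def2-SVP in the gas phase: the methoxymethyl member, -50.8 kcal/mol; the cyclopropyl member, -48.0 kcal/mol, and the trifluoromethyl member, -48.0 kcal/mol, and the acetoxy member, -47.1 kcal/mol, about the same; the 2-furyl member, -44.0 kcal/mol. Does the reaction energy go along with the barrier here?

Among the five members, in three of the five pairs that differ in both, the lower barrier in electronic energy above the separated molecules at ωB97M-V/def2-TZVP//B3LYP-D3(BJ)/def2-SVP in the gas phase goes with the higher reaction energy between the separate, relaxed molecules of the two sides, in the other two with the lower: the two do not go one way together; in two further pairs the barrier differs though the reaction energy does not.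

Now the distance C6-C4 at the transition state. In rising order of the length of C6-C4 at the transition state: the methoxymethyl member, 2.57 Å; the trifluoromethyl member, 2.61 Å; the acetoxy member, 2.73 Å; the 2-furyl member, 2.77 Å, and the cyclopropyl member, 2.79 Å, about the same. Does this distance go along with the barrier?

Among the five members, in five of the seven pairs that differ in both, the lower barrier in electronic energy above the separated molecules at ωB97M-V/def2-TZVP//B3LYP-D3(BJ)/def2-SVP in the gas phase goes with the longer C6-C4 distance at the transition state, in the other two with the shorter: the two do not go one way together.

The other new bond, C8-C9, has its own distance at the transition state. In rising order of the length of C8-C9 at the transition state: the acetoxy member, 1.99 Å, and the cyclopropyl member, 1.99 Å, and the 2-furyl member, 2.01 Å, and the trifluoromethyl member, 2.02 Å, about the same; the methoxymethyl member, 2.06 Å.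

How far have the new bonds come at that point? For this question, by bond order is meant the Wiberg bond order in the IAO basis, at B3LYP-D3(BJ)/def2-SVP. The transition state is early in all five members. For two of the dienes, on average the two forming bonds stand at 31% of their change in bond order at the transition state of the 2-furyl member, and on average the two forming bonds stand at 35% of their change in bond order at the transition state of the trifluoromethyl member. Which of the two new bonds has come further? Take one diene as a case: at the transition state of the methoxymethyl member, C6-C4 is less advanced than C8-C9.

How evenly do the two bonds change across the series? In rising order of the synchronicity at the transition state: the 2-furyl member, 0.42, and the cyclopropyl member, 0.46, about the same; the acetoxy member, 0.52; the trifluoromethyl member, 0.60, and the methoxymethyl member, 0.63, about the same.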